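`C[CH:3]([O:7]N)[C:4](C)(C)[OH:1]`

Start with the ring of four atoms that C3, C4, O1 and O7 form at the saddle point of this step: `C[CH:3]([O:7]N)[C:4](C)(C)[OH:1]>>C[CH:3]([OH:1])[C:4](C)(C)[O:7]N`. A class here gathers steps in which the same bonds change; in this step two carbon-oxygen bonds form and two carbon-oxygen bonds break; its fellow members are steps that start from one molecule, from two public data sets, recomputed here. The class takes in which changing bonds share an atom and leaves out all else in a structure; in size the members go up to 9 non-hydrogen atoms.

What do you have on the left? A tertiary alcohol with five carbons, two oxygens and one nitrogen. C4 carries two methyl groups and the hydroxyl oxygen O1, and its third carbon neighbour is C3. What sits on C3? One methyl group, one hydrogen and O7. And what is O7? An oxygen with C3 on one side and the nitrogen of an amino group on the other; that nitrogen bears two hydrogens. O1 bears one hydrogen. You are looking, then, at two neighbouring carbons, each with one oxygen on it: the hydroxyl oxygen on the carbon with two methyl groups, the aminooxy oxygen on the carbon with one.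

Which bonds change? C4-O1 breaks and C3-O7 breaks; C4-O7 forms and C3-O1 forms. What is new on the right? C3 now bears the hydroxyl group through O1, and C4 now bears the aminooxy group through O7, which makes the product a secondary alcohol.

B3LYP-D3(BJ)/def2-SVP for energies, geometries and harmonic frequencies alike, an ideal gas at 298.15 K and 1 atm; in this class one molecule passes through the saddle point, and barriers count from the minimum at the reactant end of the path. From electronic to Gibbs free energy a barrier adds three changes: zero-point energy, thermal enthalpy, and entropy times minus the temperature. This step's barrier is 76.1 kcal/mol in electronic energy and 72.2 kcal/mol in free energy: a correction of -3.9 kcal/mol. The entropy term alone comes to -0.7 kcal/mol: a single molecule keeps its translation and nearly all its rotation on the way to the saddle point. Among 127 steps of this class the correction runs from -4.9 kcal/mol to -2.6 kcal/mol in four cases of five, with -3.5 kcal/mol as its median; the step told here lies inside that range. For a further step of the class: its electronic barrier less 3.5 kcal/mol, margin 1.4 kcal/mol: enough in at least four of five counted steps. Here: 72.6 kcal/mol with the median correction, 72.2 kcal/mol by the calculation: 0.4 kcal/mol apart, inside the margin.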